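`Clc1ccc([C:2](=[CH2:4])[N-:8][N+:9]#[C:6]c2ccccc2)cc1>>Clc1ccc([C:2]2=[N:8][N:9]=[C:6](c3ccccc3)[CH2:4]2)cc1`

`C[C:2](=[CH2:4])[N-:8][N+:9]#[C:6]c1ccccc1>>C[C:2]1=[N:8][N:9]=[C:6](c2ccccc2)[CH2:4]1`

Each of the two reactions drawn here, read from left to right, is a 1,5-electrocyclisation of an N-vinyl nitrile imine.

Swap one group and you pass from the 4-chlorophenyl member to the methyl member: C2 carries a 4-chlorophenyl ring in the first drawing and a methyl group in the second, and the rest of the reactant is the same. Each reactant is an open chain. A terminal methylene carbon, C4, is double-bonded to C2; C2 is bonded to N8, which carries the negative charge; N8 is bonded to N9, which carries the positive charge; and N9 is triple-bonded to C6, which bears a phenyl ring. In both the 4-chlorophenyl member and the methyl member, the two ends of that chain join. C6-C4 forms, and no bond breaks as drawn. C2-C4 drops to a single bond, N8-C2 rises to a double bond, and C6-N9 is drawn triple in the reactant and double in the product. The changed group sits on C2, an atom that gets no new bond of its own but stands directly next to C4, one end of the new bond. In the 4-chlorophenyl member, the chlorine stands on the ring position opposite the attachment to C2, further off from the reacting atoms. The products are neutral five-membered rings built from C2, N8, N9, C6 and C4, with C4 as the methylene carbon between C2 and C6. The changed group stays on C2, and the phenyl ring stays on C6.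

The geometries come from B3LYP-D3(BJ)/def2-SVP for both kinds of energy, the harmonic frequencies from the same level; the level B3LYP-D3(BJ)/def2-SVP and the gas phase hold for every barrier here; which barrier is the lower is said only for gaps over 1.0 kcal/mol; either member's barrier starts from the reactant at its lowest located minimum; the free energies are for 298.15 K, each molecule taken as an ideal gas at 1 atm.

For the 4-chlorophenyl member the barrier in electronic energy is 16.0 kcal/mol, for the methyl member it is 17.1 kcal/mol; the 4-chlorophenyl member's is the lower by 1.1 kcal/mol.

In free energy the calculation gives 17.1 kcal/mol for the 4-chlorophenyl member and 17.7 kcal/mol for the methyl member: the two lie 0.6 kcal/mol apart, too close to call.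

Between electronic energy and free energy the two barriers move by +1.1 kcal/mol (the 4-chlorophenyl member) and +0.6 kcal/mol (the methyl member); the methyl member's barrier less the 4-chlorophenyl member's makes a gap of +1.1 kcal/mol before the change and of +0.6 kcal/mol after, a move of 0.5 kcal/mol.

Across 86 counted pairs of 59 reactions in this class, a barrier's move has a median size of 0.7 kcal/mol, a gap's move one of 0.4 kcal/mol, and eight of ten gaps move by no more than 0.6 kcal/mol; counted over the 41 pairs whose gap is called in electronic energy: the same order in free energy in 30, the other order in none, too close to call in 11; this pair is one of those counted.

When a further pair of the class is taken up, the gap in free energy is usually found within 0.6 kcal/mol of the gap in electronic energy; a barrier by itself moves by 0.7 kcal/mol in the median, more than a gap (0.4 kcal/mol) but less than twice as far; these numbers are on the change of the kind of energy alone, not on how true the harmonic treatment is.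

This pair's gap moves by 0.5 kcal/mol, within the 0.6 kcal/mol that eight of ten keep; and the order that is called in electronic energy cannot be called in free energy.

How often such an estimate holds was counted on some computed cases of the class; for further cases it may hold less often.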